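The bonds that have to change come straight off the drawing: `CO[C:5]1=[N:7][C@H:8](OC)[CH2:4]1>>CO[C:5](/[N:7]=[CH:8]/OC)=[CH2:4]`. C4-C8 breaks, and it is the one bond lost. C4-C5 rises to a double bond, N7-C8 rises to a double bond, and C5-N7 drops to a single bond. The reactant is a four-membered ring carrying two methoxy groups. Those groups stay on C5 and C8, and the product is the open chain `C=C(/N=C/OC)OC`.

As drawn, from left to right, this step is a four-electron ring opening of a 1-azetine.

Before I plan anything around this ring, I want some plain answers. How high is the barrier for this step? From which starting point is that height counted? How far does the number move when the structures stay put and the level of theory changes? And where does the step end up?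

To put a number on any of this, the ground rules have to be clear: barriers are counted from the reactant at its lowest located minimum; unless something else is named they are given in electronic energy, in the gas phase, at ωB97M-V/def2-TZVP//B3LYP-D3(BJ)/def2-SVP. For this ring, the calculation gives a barrier of 28.1 kcal/mol in electronic energy above the reactant at its lowest located minimum at ωB97M-V/def2-TZVP//B3LYP-D3(BJ)/def2-SVP in the gas phase.

A barrier quoted on a page is useful to me once I know where the count begins. The path through the saddle point has a minimum of its own at the reactant end, and that is a second place to begin. From that start, the same saddle point has a barrier of 26.1 kcal/mol in electronic energy above the minimum at the reactant end of the path at ωB97M-V/def2-TZVP//B3LYP-D3(BJ)/def2-SVP in the gas phase. Both numbers describe one saddle point, and I note both in my margin.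

Next comes the level of theory, with the structures left alone. Keeping the structures of the saddle point and of the minima on both sides as B3LYP-D3(BJ)/def2-SVP gave them, the barrier in electronic energy above the reactant at its lowest located minimum in the gas phase is 24.2 kcal/mol at B3LYP-D3(BJ)/def2-SVP, 23.8 kcal/mol at B3LYP-D3(BJ)/def2-TZVP, 28.6 kcal/mol at M06-2X/6-31G(d), 28.8 kcal/mol at ωB97X-D/def2-SVP and 28.1 kcal/mol at ωB97M-V/def2-TZVP. Now I check these one at a time against the level that supplied the geometry. For the first comparison, going from B3LYP-D3(BJ)/def2-SVP to B3LYP-D3(BJ)/def2-TZVP//B3LYP-D3(BJ)/def2-SVP, in electronic energy in the gas phase, moves the barrier, counted from the reactant at its lowest located minimum, by 0.4 kcal/mol, which counts as about the same. For the second, going from B3LYP-D3(BJ)/def2-SVP to M06-2X/6-31G(d)//B3LYP-D3(BJ)/def2-SVP, in electronic energy in the gas phase, raises the barrier, counted from the reactant at its lowest located minimum, by 4.4 kcal/mol. For the third, going from B3LYP-D3(BJ)/def2-SVP to ωB97X-D/def2-SVP//B3LYP-D3(BJ)/def2-SVP, in electronic energy in the gas phase, raises the barrier, counted from the reactant at its lowest located minimum, by 4.6 kcal/mol. I write all of these down side by side and pick no favourite.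

That leaves the destination, the open chain with its carbon-carbon double bond at one end of the nitrogen and its carbon-nitrogen double bond at the other.

The ring opening has a -3.9 kcal/mol reaction energy in electronic energy between the minima at the two ends of the path at ωB97M-V/def2-TZVP//B3LYP-D3(BJ)/def2-SVP in the gas phase.

The same step has a -9.1 kcal/mol reaction energy in electronic energy between the minima at the two ends of the path at B3LYP-D3(BJ)/def2-SVP in the gas phase.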